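Which groups sit on the reacting atoms can be read from the drawing: `CC[S@@+:3]([CH2:2][CH3:8])[CH-:5]c1ccc([N+](=O)[O-])cc1>>[CH2:8]=[CH2:2].CC[S:3][CH2:5]c1ccc([N+](=O)[O-])cc1`.

As drawn, from left to right, this step is an alpha',beta elimination of a free sulfonium ylide over five centres, the ylide carbon taking the beta hydrogen, giving an alkene and a sulfide.

What does the left side hold? It holds one molecule, `CC[S+:3]([CH-:5]c1ccc([N+](=O)[O-])cc1)[CH2:2][CH3:8]`, with a formal plus charge on S3 and a formal minus charge on C5. C5 bears one hydrogen and a phenyl ring, and a nitro group stands on that ring para to C5. S3 carries two ethyl groups. One of them has no labels on its atoms. In the labelled one, C2 is the methylene carbon bonded to S3, and C8 is the methyl carbon that holds H8.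

What does the right side hold? It holds two neutral molecules. The first, `[CH2:8]=[CH2:2]`, is ethene, built from C2 and C8. The second, `CC[S:3][CH2:5]c1ccc([N+](=O)[O-])cc1`, is the sulfide, in which C5 has become a methylene carbon with the former H8 as one of its two hydrogens.

Which bonds are new? H8-C5 forms, on the carbon that bore the formal minus charge. C8-C2 rises to a double bond.

Which bonds are gone? H8-C8 breaks, and C2-S3 breaks.

Where do these changes lie? They lie along one chain of atoms, running C5, S3, C2, C8, H8, and the new bond joins the two ends of that chain.

The geometries, the harmonic frequencies and the energies all come from one level, B3LYP-D3(BJ)/def2-SVP in the gas phase; the class is one in which one molecule becomes two; for both reaction energies the reactant side's energy is taken off the product side's: a difference between the separate, relaxed molecules of the two sides; each species counts as an ideal gas at 1 atm, 298.15 K.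

This step has an electronic reaction energy of -14.0 kcal/mol; in free energy it stands at -26.3 kcal/mol: a correction of -12.3 kcal/mol.

By itself the entropy term is -10.9 kcal/mol: each of the two products has translation and rotation of its own, where the one reactant had a single share; beside the entropy term stands -1.4 kcal/mol of zero-point energy and thermal enthalpy.

Leaving the class aside and counting all 8,144 computed steps in which one molecule becomes two, none larger than 24 non-hydrogen atoms, the correction has a median of -15.1 kcal/mol, and four in five lie between -17.1 kcal/mol and -13.3 kcal/mol; where no class is known, take 15.1 kcal/mol off the electronic reaction energy and keep a margin of 2.0 kcal/mol. That margin comes from the steps counted, most of which lose a small molecule, and does not hold for every class: many steps that split a molecule take off about 18 kcal/mol.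

In this one class 50 steps are counted: median correction -12.9 kcal/mol, four fifths of them between -13.6 kcal/mol and -11.8 kcal/mol; this step lies inside that range.

With the class known, take 12.9 kcal/mol off a further step's electronic reaction energy to get the one in free energy, with a margin of 1.1 kcal/mol (how far that range reaches from its median); such a margin covers the correction alone and says nothing of how accurate either reaction energy is.

On this step the coarser rule gives -29.1 kcal/mol against -26.3 kcal/mol computed: 2.8 kcal/mol apart, outside the coarser rule's margin of 2.0 kcal/mol.

The class's rule on this step: -14.0 kcal/mol less 12.9 kcal/mol gives -26.9 kcal/mol, 0.6 kcal/mol from the computed -26.3 kcal/mol, inside the class's margin of 1.1 kcal/mol; on this step the class's rule is the closer of the two.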